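`C1CC1[NH2+:7][BH3-:1].COC(OC)[CH:8]=[O:3]`

A propyl group on the aldehyde carbon C8 is exchanged for a dimethoxymethyl group: what does this do to the barrier of the hydrogen transfer from the amine-borane partner?

Both reactions share the partner `[BH3-:1][NH2+:7]C1CC1`, which carries a cyclopropyl group on N7, with H7 on N7 and H1 on B1. The aldehydes differ: `COC([CH:8]=[O:3])OC` has the dimethoxymethyl group on C8, and `CCC[CH:8]=[O:3]` has the propyl group there. C8 gains a bond to the former H1, and the varied group stands directly on that reacting atom. With labels, the dimethoxymethyl member reads `C1CC1[NH2+:7][BH3-:1].COC(OC)[CH:8]=[O:3]>>C1CC1[NH:7][BH2:1].COC(OC)[CH2:8][OH:3]`. Two bonds form, H7-O3 and H1-C8, and two break, H7-N7 and B1-H1.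

The forecaster reasoned that the hydride arriving at C8 should be the event that counts. A propyl chain would leave C8 an ordinary aldehyde carbon. The forecaster expected an inductive pull on C8 from the two oxygens of the dimethoxymethyl group. That pull should make C8 more positive and the carbonyl antibonding orbital lower in energy. The forecaster concluded that the dimethoxymethyl member would have the lower barrier. It reasoned that the pull should weaken across the intervening carbon, and that the gap should stay moderate.

The level is ωB97M-V/def2-TZVP//B3LYP-D3(BJ)/def2-SVP in the gas phase, the energies are given in electronic energy and a barrier is counted from the separated molecules, unless something else is named. On the direction of the effect, the blind forecast that the dimethoxymethyl member would have the lower barrier holds: the barrier in electronic energy above the separated molecules at ωB97M-V/def2-TZVP//B3LYP-D3(BJ)/def2-SVP in the gas phase for the dimethoxymethyl member, 0.2 kcal/mol, is lower than that for the propyl member, 4.4 kcal/mol. The blind forecast of 3.0 kcal/mol for the gap by which the dimethoxymethyl member would lie below the other, both barriers taken in electronic energy above the separated molecules at ωB97M-V/def2-TZVP//B3LYP-D3(BJ)/def2-SVP in the gas phase, came out 1.2 kcal/mol too small, which counts as a hit. In the calculation, the barrier in electronic energy above the separated molecules at ωB97M-V/def2-TZVP//B3LYP-D3(BJ)/def2-SVP in the gas phase of the propyl member lies 4.2 kcal/mol above that of the dimethoxymethyl member.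

Now to the two transition states. The bond orders are of Wiberg's kind, in the IAO basis and the charges are IAO charges, at B3LYP-D3(BJ)/def2-SVP. The transition state is early in both members.

The varied group stands on C8. The bond to ask about next is H1-C8, with B1-H1 as its partner in the transfer of H1. At the transition state of the dimethoxymethyl member, B1-H1 and H1-C8 are about equally far along, and at the transition state of the dimethoxymethyl member, H7-O3 is less advanced than H1-C8. At the transition state of the propyl member, B1-H1 and H1-C8 are about equally far along, and H1-C8 is further along than H7-O3 at the transition state of the propyl member.

Then comes H7, passing between N7 and O3. H7-O3 and H7-N7 are about equally far along at the transition state of the dimethoxymethyl member, and at the transition state of the propyl member, H7-O3 and H7-N7 are about equally far along.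

At C8, the atom that carries the varied group, the charge on C8 at the transition state of the dimethoxymethyl member, 0.16 e, is more negative than that at the transition state of the propyl member, 0.19 e. The two members are about the same in the mean share of their change in bond order that the four forming and breaking bonds have made, the charge on H7, the charge on N7, the charge on B1, the charge on H1 and the charge on O3, all at the transition state. On how evenly the bonds change, the synchronicity at the transition state of the dimethoxymethyl member, 0.79, is smaller than that at the transition state of the propyl member, 0.85.

Both members end in `BNC1CC1`, beside `COC(CO)OC` in one case and `CCCCO` in the other. For the step as a whole, the reaction energy in electronic energy between the separate, relaxed molecules of the two sides at ωB97M-V/def2-TZVP//B3LYP-D3(BJ)/def2-SVP in the gas phase for the dimethoxymethyl member, -28.0 kcal/mol, is lower than that for the propyl member, -21.3 kcal/mol.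

Last, for the method of the geometry optimisation, the barrier in electronic energy above the separated molecules at B3LYP-D3(BJ)/def2-SVP in the gas phase for the dimethoxymethyl member, -7.9 kcal/mol, is lower than that for the propyl member, -1.6 kcal/mol.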